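What has to be made in `Cl[C:3]1=[CH:8]CC[CH:9]=[CH:4]1.CN(C)C(=O)[C:6]#[CH:2]>>CN(C)C(=O)[C:6]1=[CH:2][C@H:8]2CC[C@@H:9]1[CH:4]=[C:3]2Cl`? Two new bonds, C8-C2 and C9-C6, and the drawing shows no bond that breaks. C3-C4 rises to a double bond, C8-C3 and C4-C9 drop to single bonds, and C2-C6, a triple bond in `[CH:2]#[C:6]C(=O)N(C)C`, is a double bond in `CN(C)C(=O)[C:6]1=[CH:2][C@H:8]2CC[C@@H:9]1[CH:4]=[C:3]2Cl`. C3 keeps its chlorine and C6 keeps the dimethylamide group. The six-membered ring of `Cl[C:3]1=[CH:8]CC[CH:9]=[CH:4]1` stays, and C2 and C6 then span C8 and C9 as a new bridge. The step drawn here, read from left to right, is a Diels-Alder reaction with an alkyne as the dienophile. Turning an acyl group about its bond to the alkyne carbon can give more than one saddle point, and only one of them is given here, so its barrier is not shown to be the lowest; a check of eight reactions of amide, aldehyde, trifluoromethyl ketone and diester alkynes (b3lyp-d3bj with def2-svp, up to five starts each) found two to four, the two lowest about the same in height on six, close on two.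

The saddle point given here, in which the reacting atoms form a ring of six atoms, and the minima on both sides were optimised at B3LYP-D3(BJ)/def2-SVP. Every other level named below is a single point on those geometries. Is the barrier one number, then, or one number per level? A reader handed a single figure has to ask where it stands, and how far it differs once the level is changed.

Before any height, what has to be known? The terms of the count: unless something else is named, barriers are counted from the separated molecules and given in electronic energy, in the gas phase, at B3LYP-D3(BJ)/def2-SVP. On that footing the calculation arrives at a 10.0 kcal/mol barrier at B3LYP-D3(BJ)/def2-SVP in the gas phase, in electronic energy, above the separated molecules. What remains with the dispersion term left off? The answer is a 20.9 kcal/mol barrier at B3LYP/def2-SVP//B3LYP-D3(BJ)/def2-SVP in the gas phase, in electronic energy, above the separated molecules. What of another basis set, with the dispersion term kept? That single point yields a 9.3 kcal/mol barrier at B3LYP-D3(BJ)/6-31G(d)//B3LYP-D3(BJ)/def2-SVP in the gas phase, in electronic energy, above the separated molecules. And a second functional on the original basis set? Here the calculation has an 8.1 kcal/mol barrier at PBE0-D3(BJ)/def2-SVP//B3LYP-D3(BJ)/def2-SVP in the gas phase, in electronic energy, above the separated molecules. A third functional comes with two basis sets of its own. The first of them brings a 17.4 kcal/mol barrier at ωB97X-D/6-311+G(d,p)//B3LYP-D3(BJ)/def2-SVP in the gas phase, in electronic energy, above the separated molecules. The second brings an 18.6 kcal/mol barrier at ωB97X-D/def2-TZVP//B3LYP-D3(BJ)/def2-SVP in the gas phase, in electronic energy, above the separated molecules.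

And the other end of the step: what separates the reactants from the product, level by level? For the level of the geometry, the figure is a -55.1 kcal/mol reaction energy at B3LYP-D3(BJ)/def2-SVP in the gas phase, in electronic energy, between the separate, relaxed molecules of the two sides. With the dispersion term left off, the figure is a -45.4 kcal/mol reaction energy at B3LYP/def2-SVP//B3LYP-D3(BJ)/def2-SVP in the gas phase, in electronic energy, between the separate, relaxed molecules of the two sides. The other basis set yields a -55.5 kcal/mol reaction energy at B3LYP-D3(BJ)/6-31G(d)//B3LYP-D3(BJ)/def2-SVP in the gas phase, in electronic energy, between the separate, relaxed molecules of the two sides. The second functional yields a -65.4 kcal/mol reaction energy at PBE0-D3(BJ)/def2-SVP//B3LYP-D3(BJ)/def2-SVP in the gas phase, in electronic energy, between the separate, relaxed molecules of the two sides. The third functional, on its first basis set, yields a -54.4 kcal/mol reaction energy at ωB97X-D/6-311+G(d,p)//B3LYP-D3(BJ)/def2-SVP in the gas phase, in electronic energy, between the separate, relaxed molecules of the two sides. On its second basis set, it yields a -52.8 kcal/mol reaction energy at ωB97X-D/def2-TZVP//B3LYP-D3(BJ)/def2-SVP in the gas phase, in electronic energy, between the separate, relaxed molecules of the two sides.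

One thing is still open: which way, and by how much, does each barrier differ from that of the geometry's own level? Take the levels in the same order. What does the dispersion term do? At B3LYP-D3(BJ)/def2-SVP, in electronic energy, the D3(BJ) dispersion term lowers the barrier, counted from the separated molecules, by 10.9 kcal/mol. What about the other basis set? With B3LYP-D3(BJ)/def2-SVP as the reference, B3LYP-D3(BJ)/6-31G(d)//B3LYP-D3(BJ)/def2-SVP moves the barrier, counted from the separated molecules, by no more than 0.7 kcal/mol, in electronic energy in the gas phase: the two values count as about the same. What separates the second functional from the reference? With B3LYP-D3(BJ)/def2-SVP as the reference, PBE0-D3(BJ)/def2-SVP//B3LYP-D3(BJ)/def2-SVP gives a barrier, counted from the separated molecules, that is 1.9 kcal/mol lower, in electronic energy in the gas phase. And the third functional, on its first basis set? With B3LYP-D3(BJ)/def2-SVP as the reference, ωB97X-D/6-311+G(d,p)//B3LYP-D3(BJ)/def2-SVP gives a barrier, counted from the separated molecules, that is 7.4 kcal/mol higher, in electronic energy in the gas phase. On its second? With B3LYP-D3(BJ)/def2-SVP as the reference, ωB97X-D/def2-TZVP//B3LYP-D3(BJ)/def2-SVP gives a barrier, counted from the separated molecules, that is 8.6 kcal/mol higher, in electronic energy in the gas phase.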